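Faced with `c1c(c(ccc1-c1n(O)cc(-c2cnccc2)n1)OC[CH:8]=[CH2:5])C#N.c1cc(F)ccc1[C:1]#[N+:9][O-:6]>>c1cc(c(C#N)cc1-c1nc(cn1O)-c1cnccc1)OC[C@H:8]1[O:6][N:9]=[C:1]([CH2:5]1)c1ccc(cc1)F`, the forecaster thought the alkene essentially unactivated. As drawn, the step is a cycloaddition of a nitrile oxide to a terminal alkene. C5 is the terminal carbon of the alkene, and C8 carries the aryloxymethyl group. C1, N9 and O6 belong to the nitrile oxide unit of the fluorophenyl nitrile oxide. C5-C1 and C8-O6 are the new bonds, and in the product C1, N9, O6, C8 and C5 lie in one ring.

The forecaster saw the drawings, the bonds that change, the method and the questions, but no number. The forecaster reasoned that the aryloxymethyl group should be only mildly electron-withdrawing. The forecaster concluded that the barrier should be that of an ordinary nitrile oxide addition to a simple alkene. The para fluorine was thought to have little effect, because its two electronic effects should largely cancel. Bending the linear dipole should take up part of the activation energy. The forecaster assumed a barrier counted from the two partners bound to each other. It reasoned that the large substrate could bind the fluorophenyl ring. The hydroxy group on the imidazole ring might add further attraction. Some of that binding should be lost at the compact transition state. The forecaster expected a barrier somewhat above the value from separated molecules.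

For the transition state, the forecaster pictured an early structure in which C5-C1 should be the shorter contact. The forecaster argued that a carbon-oxygen contact should typically be longer in such structures and that C8 should be the more hindered carbon. C8-O6 was thought to be clearly the longer of the two.

The neural network potential OrbMol v2 gave the energies and coordinates. The potential imitates ωB97M-V with def2-TZVPD. Geometries and energies both include a correction from a small network trained on similar steps at the potential's target DFT level. The measure is gas-phase electronic energy, from the two partners' complex. The step as a whole comes with an energy change of -44.4 kcal/mol between the minima at either end. Reaching the saddle point costs a barrier that comes to 19.2 kcal/mol, and the blind forecast of 16.0 kcal/mol for the barrier ended up 3.2 kcal/mol too low. The barrier starts from a single conformer and arrangement of the partners, and a lower one may exist.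

Wiberg bond orders and charges are those of GFN2-xTB. The new contacts show a bond order of 0.28 for C5-C1 in the transition state and a bond order of 0.20 for C8-O6. Within the partners stand a bond order of 1.67 for C5-C8, a bond order of 2.05 for C1-N9 and a bond order of 1.38 for N9-O6.

The ring of the product shows C5-C1 at 1.51 Å at the product end. Beside that value stands C5-C1 measuring 2.13 Å in the transition structure, and the guess of 2.25 Å for C5-C1 ended up 0.12 Å too long. The carbon-oxygen bond of the ring has C8-O6 measuring 1.44 Å at the path's end. Its counterpart is C8-O6 measuring 2.27 Å at the saddle point; the forecast of 2.45 Å for C8-O6 turned out 0.18 Å too long.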